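`COC[C:7](=[O:5])[N:3](C)[SiH3:1]`

The bonds at stake are Si1-O5 and Si1-N3, in the reaction as drawn: `COC[C:7](=[O:5])[N:3](C)[SiH3:1]>>COC/[C:7]([O:5][SiH3:1])=[N:3]\C`. As drawn, from left to right, this step is a 1,3-shift of a silyl group from nitrogen to oxygen. Si1-O5 is the new bond on the product side, and Si1-N3 is gone from it. The left-hand molecule is an amide. Its carbonyl carbon, C7, has a double bond to O5 and a single bond to N3, and it also carries a methoxymethyl group, attached through the methylene carbon. N3 carries a methyl group as well as the silyl group, in which Si1 has three hydrogens. The right-hand molecule is a silyl imidate, with Si1 on O5 and the methyl group as the one substituent on N3 besides C7. C7-O5 drops to a single bond, and N3-C7 rises to a double bond. Electronic energies in the gas phase are used throughout; each reaction energy is taken between the reactant and the product, each at its lowest located minimum; the geometries come from B3LYP-D3(BJ)/def2-SVP and stay the same at both levels. At B3LYP/def2-SVP this step's reaction energy is 6.0 kcal/mol; at B3LYP-D3(BJ)/def2-SVP it is 8.1 kcal/mol; the shift is +2.1 kcal/mol. Over 201 counted steps of this class, the shift has its median at +1.9 kcal/mol; +1.0 kcal/mol to +3.6 kcal/mol holds eight of ten; among those counted, this step lies inside that span. As to a further step of the class, its reaction energy at B3LYP/def2-SVP plus 1.9 kcal/mol stands for the one at B3LYP-D3(BJ)/def2-SVP, usually to within 1.7 kcal/mol, as far as that span reaches from the median; it is the shift's spread that the margin measures: how near either level comes to the true value is another matter; 1.7 kcal/mol of margin on a median of 1.9 kcal/mol is more than half: what carries to a further step is the direction of the shift more than its size. For this step the rule yields 6.0 kcal/mol plus 1.9 kcal/mol, that is 7.9 kcal/mol, against 8.1 kcal/mol at B3LYP-D3(BJ)/def2-SVP; the two values lie 0.2 kcal/mol apart, inside the margin; if the 1.9 kcal/mol is left out, the gap comes to 2.1 kcal/mol.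

How often such an estimate holds was counted on some computed cases of the class; for further cases it may hold less often.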